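`[CH:3]#[N+:7][CH2-:9].C/[CH:2]=[CH:8]/C=O`

What does putting an ethyl group in place of the hydrogen on C3 of the nitrile ylide do to the barrier of its addition to the enal, and what goes with that barrier at the transition state?

As drawn, the ylide `[CH:3]#[N+:7][CH2-:9]` has a hydrogen on C3, and `[CH2-:9][N+:7]#[C:3]CC` has an ethyl group on the same atom. The two members differ in this group alone. C3 is joined to N7, and N7 is joined to C9, the methylene end. The partner in both members is `C/[CH:2]=[CH:8]/C=O`, in which C8 bears the formyl group and C2 bears the methyl group. Two bonds form, C3-C8 and C9-C2. The varied group sits directly on C3, an atom that forms a new bond.

From these structures the forecaster reasoned that the ethyl group would be pushed toward the formyl group on C8 and the methyl group on C2 as C3 closes onto C8. That push should raise the distortion needed to reach the bonding geometry. The forecaster expected the electronic effects of the ethyl group to cancel in part. The forecaster expected the hydrogen member to have the lower barrier, and it guessed a figure for the gap.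

Unless something else is named, an energy here is an electronic energy at ωB97M-V/def2-TZVP on geometries from B3LYP-D3(BJ)/def2-SVP in the gas phase, and a barrier is counted from the separated molecules. As to the order of the two barriers, the blind forecast that the hydrogen member would have the lower barrier does not hold: the barrier in electronic energy above the separated molecules at ωB97M-V/def2-TZVP//B3LYP-D3(BJ)/def2-SVP in the gas phase for the ethyl member, 1.4 kcal/mol, is lower than that for the hydrogen member, 5.7 kcal/mol. The blind forecast of 1.5 kcal/mol for the gap by which the hydrogen member would lie below the other, both barriers taken in electronic energy above the separated molecules at ωB97M-V/def2-TZVP//B3LYP-D3(BJ)/def2-SVP in the gas phase, came out 5.8 kcal/mol too large. Read from the hydrogen member to the ethyl member, the barrier in electronic energy above the separated molecules at ωB97M-V/def2-TZVP//B3LYP-D3(BJ)/def2-SVP in the gas phase of the ethyl member lies 4.3 kcal/mol below that of the hydrogen member.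

Now the transition states. The new bond at the atom that carries the varied group is C3-C8. C3-C8 at the transition state of the hydrogen member, 2.49 Å, is shorter than that bond at the transition state of the ethyl member, 2.56 Å. The other new bond, C9-C2, lies at the methylene end of the ylide. C9-C2 at the transition state of the ethyl member, 2.49 Å, is longer than that bond at the transition state of the hydrogen member, 2.39 Å. Within the hydrogen member, C9-C2 at the transition state of the hydrogen member, 2.39 Å, is shorter than C3-C8, 2.49 Å. Within the ethyl member, C3-C8 at the transition state of the ethyl member, 2.56 Å, is longer than C9-C2, 2.49 Å.

The bond orders are of Wiberg's kind, in the IAO basis, at B3LYP-D3(BJ)/def2-SVP. On how far the two forming bonds have come, the transition state is early in both members, and the mean share of their change in bond order that the two forming bonds have made at the transition state of the hydrogen member, 23%, and that at the transition state of the ethyl member, 19%, are about the same. Turning to how evenly these two bonds change, the synchronicity at the transition state of the ethyl member, 0.68, is smaller than that at the transition state of the hydrogen member, 0.81. At the end of the path stands the ring product, and the reaction energy in electronic energy between the separate, relaxed molecules of the two sides at ωB97M-V/def2-TZVP//B3LYP-D3(BJ)/def2-SVP in the gas phase for the ethyl member, -73.2 kcal/mol, is lower than that for the hydrogen member, -70.7 kcal/mol.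

Does the C3-C8 distance at the transition state go along with the barrier in this pair?

In this pair the lower barrier in electronic energy above the separated molecules at ωB97M-V/def2-TZVP//B3LYP-D3(BJ)/def2-SVP in the gas phase goes with the longer C3-C8 distance at the transition state.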